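`[CH4:9].C[C@H](O)/[CH:5]=[NH+:8]\[CH-:2]C`

Next to the reacting atoms, as drawn: a methyl group on C2 and a hydroxyl-bearing carbon on C5, in `[CH4:9].C[C@H](O)/[CH:5]=[NH+:8]\[CH-:2]C>>CC(O)[CH2:5][NH:8][CH:2](C)[CH3:9]`.

The steps of one class all share one pattern of changing bonds between the same elements; in this step a carbon-carbon bond forms, a carbon-hydrogen bond forms, a carbon-hydrogen bond breaks and a carbon-nitrogen double bond becomes a single bond; the members are steps that start from two molecules, taken from a public data set and computed anew. Membership goes by the changing bonds and by which of them share an atom, not by what else the molecules bear; the largest member has 10 non-hydrogen atoms.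

One molecule is methane: C9 with four hydrogens, H9 among them. The other has C5, N8 and C2 in a row at its core. C5 bears one hydrogen and the hydroxyl-bearing carbon, which also carries a methyl group and has its configuration drawn as defined. N8 bears one hydrogen and the formal positive charge, with a double bond to C5 and a single bond to C2. C2 bears one hydrogen, its methyl group and the formal negative charge. Methane is taken apart in this step: C9-H9 breaks, and its two pieces go to the two carbon ends of that row. C2-C9 forms at the carbon with the negative charge. C5-H9 forms at the carbon of the double bond. In the product, which has no formal charges, C2 bears two methyl groups and one hydrogen, C5 is a methylene carbon, and N8 is an amine nitrogen with one hydrogen and a single bond to each of these carbons.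

Counted from the separated molecules: electronic energies, gas phase, geometries from B3LYP-D3(BJ)/def2-SVP throughout.

This step's barrier is 30.7 kcal/mol at B3LYP-D3(BJ)/def2-SVP and 33.5 kcal/mol at ωB97M-V/def2-TZVP: it moves by +2.8 kcal/mol. The 78 steps of its class computed alike show +3.1 kcal/mol in the median for that change, eight of ten between +1.0 kcal/mol and +6.3 kcal/mol: this step lies inside that span. Here the allowance outweighs the class's median move, +3.1 kcal/mol; what carries over to a next step computed alike is the barrier at B3LYP-D3(BJ)/def2-SVP plus the class's median, with an allowance of 3.2 kcal/mol, as an estimate of the barrier at ωB97M-V/def2-TZVP: it held in eight of ten or more of these steps. Taken as it is, this step's barrier at B3LYP-D3(BJ)/def2-SVP misses the one at ωB97M-V/def2-TZVP by 2.8 kcal/mol; adding the median gives 33.8 kcal/mol and leaves 0.3 kcal/mol: within the allowance. This step belongs to the 78 steps counted.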